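Both reactions start from the same diazo compound, `COC(=O)C=[N+]=[N-]`, and both build the same kind of ring from it. A terminal alkyne adds across the carbon and nitrogen ends of the diazo unit, as in `COC(=O)[CH:9]=[N+:3]=[N-:6].CO[C:7]#[CH:8]>>COC(=O)[C@H:9]1[N:3]=[N:6][C:7](OC)=[CH:8]1`. C9-C8 and N6-C7 are the two new bonds, and C9, N3, N6, C7 and C8 end up in a five-membered ring. As drawn, C9-N3 drops to a single bond, and C8-C7 goes from a triple to a double bond. The one thing that varies is the group on C7: methoxy in `[CH:8]#[C:7]OC`, ethoxy in `[CH:8]#[C:7]OCC`. C7 is an atom that gains a bond, and the varied group is attached to it through oxygen. What does this exchange do to the barrier? Do the two new bonds respond alike at the transition state? Does the end of the step shift as well?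

Here the level is ωB97M-V/def2-TZVP//B3LYP-D3(BJ)/def2-SVP in the gas phase, energies are told in electronic energy and a barrier is measured from the separated molecules, save where something else is named. Between the two alkynes, going from the methoxy member to the ethoxy member raises the barrier in electronic energy above the separated molecules at ωB97M-V/def2-TZVP//B3LYP-D3(BJ)/def2-SVP in the gas phase by 1.4 kcal/mol, from 18.9 kcal/mol to 20.3 kcal/mol.

Now the two transition states. In each member the reacting atoms form a ring of five atoms, with the carbonyl group on C9 s-trans. By bond order is meant the Wiberg bond order in the IAO basis, at B3LYP-D3(BJ)/def2-SVP. Along the path, the transition state is early in both members. N6-C7 forms on the atom that carries the varied group, and C9-C8 forms on its neighbour C8. Has either new bond shifted in its progress between the methoxy and the ethoxy member? For these measures, the two members are about the same in the mean share of their change in bond order that the two forming bonds have made, the share of its change in bond order that C9-C8 has made and the share of its change in bond order that N6-C7 has made, all at the transition state. How evenly do the two bonds change? On that count, the synchronicity at the transition state of the ethoxy member, 0.85, is smaller than that at the transition state of the methoxy member, 0.93.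

The step ends in the ring `COC(=O)[C@@H]1C=C(OC)N=N1` for the methoxy member and `CCOC1=C[C@@H](C(=O)OC)N=N1` for the ethoxy member. Comparing the two ends, the reaction energy in electronic energy between the separate, relaxed molecules of the two sides at ωB97M-V/def2-TZVP//B3LYP-D3(BJ)/def2-SVP in the gas phase for the ethoxy member, -57.1 kcal/mol, is higher than that for the methoxy member, -58.5 kcal/mol. A second look at the two barriers closes the comparison: the barrier in electronic energy above the separated molecules at B3LYP-D3(BJ)/def2-SVP in the gas phase for the methoxy member, 15.7 kcal/mol, and that for the ethoxy member, 15.4 kcal/mol, are about the same.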